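`C[Si](C)(C)[C:9]1=[CH:5][CH2:7]O[CH2:3]1`

I start with what sits on the atoms that react. The molecule holds one ring, and the ring has five members. Its atoms are C3, C9, C5, C7 and one oxygen. The oxygen is bonded to both C3 and C7. C3 carries H3 and C7 carries H7, and each of these two carbons has a second hydrogen that stays. C9 carries the trimethylsilyl group. C9 is joined to C3 on one side and to C5 on the other. C5 has one hydrogen, and the drawn double bond runs between C9 and C5. So the two hydrogens that leave sit on the two carbons beside the oxygen. The silicon group sits on neither of those carbons.

Now the whole step. The step as drawn is `C[Si](C)(C)[C:9]1=[CH:5][CH2:7]O[CH2:3]1>>C[Si](C)(C)[c:9]1[cH:5][cH:7]o[cH:3]1.[H][H]`. The step drawn here, read from left to right, is a loss of dihydrogen from a five-membered ring (a 1,4-elimination across the ring).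

I list what has to change. H7-H3 forms. H7-C7 breaks. C3-H3 breaks. That makes one bond formed and two broken. C7-C5 rises to a double bond. C9-C3 rises to a double bond. C5-C9 drops to a single bond. The ring keeps its five members.

What would one expect from these structures alone? The forecaster pictured one cyclic transition state with no intermediate on the way. The forecaster argued that two strong carbon-hydrogen bonds would have to stretch a long way before the new hydrogen-hydrogen bond paid back. It reasoned that the gain from the finished ring would pull the barrier down. One would expect the two leaving hydrogens to start far apart and the transition state to stay costly. It thought the trimethylsilyl group should change the barrier only marginally. Bond breaking should lead bond forming. H7-C7 would stretch substantially before H7-H3 was well developed. The forecaster reasoned that the two carbon-hydrogen bonds were roughly equivalent, so the transition state should sit around the middle of the path.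

I now leave the drawing and walk the path. I need a ground for every height. What follows is electronic energy at B3LYP-D3(BJ)/def2-SVP in the gas phase wherever nothing else is named, with each barrier counted from the minimum at the reactant end of the path. I also need a measure for the bonds. By bond order is meant the Wiberg bond order in the IAO basis.

Three bonds carry the story: H7-H3, H7-C7 and C3-H3. I watch their lengths and bond orders and nothing else. Where do they stand near the opening of the stretch? 1% into the stretch of the path in which the bonds change, the electronic energy at B3LYP-D3(BJ)/def2-SVP in the gas phase stands at 21.6 kcal/mol above the minimum at the reactant end of the path; H7-H3 is 1.67 Å long (bond order 0.04), H7-C7 is 1.16 Å long (0.87), C3-H3 is 1.16 Å long (0.87).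

Next I want the summit. Where on the stretch does it lie? The transition state comes at 37% of the stretch of the path in which the bonds change. What do the same three bonds look like at that spot? 37% into the stretch of the path in which the bonds change, the electronic energy at B3LYP-D3(BJ)/def2-SVP in the gas phase stands at 50.2 kcal/mol above the minimum at the reactant end of the path; H7-H3 is 1.06 Å long (bond order 0.42), H7-C7 is 1.51 Å long (0.46), C3-H3 is 1.50 Å long (0.47). The blind forecast that the transition state would be central holds: judged by how far the bond changes have come, the transition state is central.

Now the height of that summit. The height comes out as a barrier of 50.2 kcal/mol in electronic energy above the minimum at the reactant end of the path at B3LYP-D3(BJ)/def2-SVP in the gas phase, with a barrier of 53.1 kcal/mol in electronic energy above the minimum at the reactant end of the path at ωB97M-V/def2-TZVP//B3LYP-D3(BJ)/def2-SVP in the gas phase beside it. The blind forecast of 48.0 kcal/mol for the barrier in electronic energy above the minimum at the reactant end of the path at B3LYP-D3(BJ)/def2-SVP in the gas phase lies 2.2 kcal/mol under the calculated value.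

I turn to the two carbon-hydrogen bonds and set them against each other. They are the pair I listed as breaking. Along the path H7-C7 and C3-H3 change together.

That leaves the sequence between the breaking side and the forming side. The blind forecast that H7-C7 would change before H7-H3 along the path has the bond orders leaning in its favour: at the transition state they put H7-C7 slightly ahead, though it does not lead by enough on every measure for a firm call.

How many stages does the path have? The forecast that the path would run in one stage holds: the path has a single stage.

I go on past the summit to the far edge of the stretch. I read the same three bonds once more. 97% into the stretch of the path in which the bonds change, the electronic energy at B3LYP-D3(BJ)/def2-SVP in the gas phase stands at 23.0 kcal/mol above the minimum at the reactant end of the path; H7-H3 is 0.77 Å long (bond order 0.93), H7-C7 is 2.12 Å long (0.05), C3-H3 is 2.10 Å long (0.05). At 97% of that stretch the path is not yet at its end: the energy there lies 12.3 kcal/mol above the minimum at the product end of the path. Then comes a reaction energy in electronic energy between the minima at the two ends of the path at B3LYP-D3(BJ)/def2-SVP in the gas phase that comes to 10.7 kcal/mol.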